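`COC(=O)[C:8](C#N)=[N+:6]=[N-:7].C/[N:1]=[CH:4]/CC(F)(F)F`

On the diazo side, carbon C8 carries a methyl ester group and a cyano group, and it is joined to N6, with N7 at the end of the chain; the drawing puts a formal positive charge on N6 and a formal negative charge on N7. On the imine side, N1 bears a methyl group, while C4 bears a hydrogen and a methylene group that leads to a trifluoromethyl group. The reaction as drawn is `COC(=O)[C:8](C#N)=[N+:6]=[N-:7].C/[N:1]=[CH:4]/CC(F)(F)F>>COC(=O)[C@:8]1(C#N)[N:6]=[N:7][N:1](C)[C@@H:4]1CC(F)(F)F`. As drawn, from left to right, this step is a 1,3-dipolar cycloaddition of a diazo compound to an imine. Two bonds form, C8-C4 and N7-N1. C8-N6 drops to a single bond, and C4-N1 drops to a single bond. The product contains a ring of five atoms, made up of C8, N6, N7, N1 and C4.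

The saddle point and the minima on both sides were optimised at B3LYP-D3(BJ)/def2-SVP, and each of the other levels is a single point on those geometries. At the saddle point the reacting atoms form a ring of five atoms, and the arrangement of the carbonyl group on C8 is s-cis. How high is the barrier at each level? And how large is the shift between the levels?

Here the level is B3LYP-D3(BJ)/def2-SVP in the gas phase, energies are told in electronic energy and a barrier is measured from the separated molecules, save where something else is named. The optimised structures have a barrier of 21.5 kcal/mol at B3LYP-D3(BJ)/def2-SVP in the gas phase, in electronic energy, above the separated molecules. The first single point gives a barrier of 25.0 kcal/mol at PBE0-D3(BJ)/def2-TZVP//B3LYP-D3(BJ)/def2-SVP in the gas phase, in electronic energy, above the separated molecules. The second single point gives a barrier of 24.9 kcal/mol at ωB97X-D/def2-SVP//B3LYP-D3(BJ)/def2-SVP in the gas phase, in electronic energy, above the separated molecules.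

Now the reaction energies. For the step as drawn, the calculation finds a -16.0 kcal/mol reaction energy at B3LYP-D3(BJ)/def2-SVP in the gas phase, in electronic energy, between the separate, relaxed molecules of the two sides. The first single point on the same minima yields a -17.1 kcal/mol reaction energy at PBE0-D3(BJ)/def2-TZVP//B3LYP-D3(BJ)/def2-SVP in the gas phase, in electronic energy, between the separate, relaxed molecules of the two sides. The second yields a -22.1 kcal/mol reaction energy at ωB97X-D/def2-SVP//B3LYP-D3(BJ)/def2-SVP in the gas phase, in electronic energy, between the separate, relaxed molecules of the two sides.

What separates the barriers, level by level, can now be stated against the level of the optimisation. For the first single point, in electronic energy in the gas phase, the change from B3LYP-D3(BJ)/def2-SVP to PBE0-D3(BJ)/def2-TZVP//B3LYP-D3(BJ)/def2-SVP raises the barrier, counted from the separated molecules, by 3.5 kcal/mol. For the second, in electronic energy in the gas phase, the change from B3LYP-D3(BJ)/def2-SVP to ωB97X-D/def2-SVP//B3LYP-D3(BJ)/def2-SVP raises the barrier, counted from the separated molecules, by 3.4 kcal/mol.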